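`C[O:2][CH:6]1O[O:1][CH:7]1O`

A methoxy group sits on C6 and a hydroxy group on C7 in the step `C[O:2][CH:6]1O[O:1][CH:7]1O>>C[O:2][CH:7](O)[CH:6]1O[O:1]1`. This step is classed by the bonds that change in it: two carbon-oxygen bonds form and two carbon-oxygen bonds break; the other members are steps that start from one molecule, taken from two public data sets and computed anew, that share this pattern. In the steps of one class the same bonds change and the same ones share an atom; the members have at most 9 non-hydrogen atoms. The reactant `C[O:2][CH:6]1O[O:1][CH:7]1O` is a dioxetane, a ring of four atoms that runs from C6 through an unlabelled oxygen to O1, then to C7 and back to C6. The two ring oxygens are bonded to each other, and each ring carbon bears one hydrogen. C6 has two oxygen neighbours, the unlabelled ring oxygen and O2, which joins it to the methyl group outside the ring. C7 has the ring oxygen O1 and the oxygen of the hydroxy group as its oxygen neighbours. Neither structure carries a formal charge, and reactant and product are isomers. The step exchanges the carbon partners of the two labelled oxygens. At O2, C6-O2 breaks and C7-O2 forms. At O1, C7-O1 breaks and C6-O1 forms. The reacting atoms C6, O1, C7 and O2 make up a ring of four atoms at the saddle point. The product `C[O:2][CH:7](O)[CH:6]1O[O:1]1` has a new dioxirane ring of three atoms, made of C6, O1 and the unlabelled oxygen, with C6 bearing one hydrogen and C7 outside that ring. C7 now bears the methoxy group, the hydroxy group and one hydrogen. Measured from the minimum at the reactant end of the path, the two barriers share one level, B3LYP-D3(BJ)/def2-SVP, which also gave geometries and harmonic frequencies; the gas counts as ideal, 1 atm, 298.15 K; in this class one molecule passes through the saddle point. From electronic to Gibbs free energy a barrier adds three changes: zero-point energy, thermal enthalpy, and entropy times minus the temperature. This step's barrier is 69.2 kcal/mol in electronic energy and 66.4 kcal/mol in free energy: a correction of -2.8 kcal/mol. -0.3 kcal/mol is the entropy term by itself: translation and nearly all rotation of the single molecule carry through to the saddle point unchanged. 127 steps of the class are counted: their median correction is -3.5 kcal/mol, and four of five run from -4.9 kcal/mol to -2.6 kcal/mol; this step's correction lies inside that range. On a further step of the class take 3.5 kcal/mol off the electronic barrier and keep a margin of 1.4 kcal/mol: that held in at least four of five counted steps. Applied here the rule yields 65.7 kcal/mol, the calculation 66.4 kcal/mol; that leaves 0.7 kcal/mol, which is inside the margin.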